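`CC(=O)N(C)[C@@H:2]1[CH2:4][C@H:7]2[CH:3]=[CH:1][C@@H:8]1[CH:5]=[CH:6]2`

A: One group differs, on C2. One molecule, `CC(=O)N(C)[C@@H]1C[C@H]2C=C[C@@H]1C=C2`, bears an acetyl(methyl)amino group there, attached through nitrogen; the other, `O=C([C@@H]1C[C@H]2C=C[C@@H]1C=C2)C(F)(F)F`, bears a trifluoroacetyl group, attached through its carbonyl carbon. Everything else is identical.

B: And the reaction?

A: Both molecules fall apart in the same way, as in `CC(=O)N(C)[C@@H:2]1[CH2:4][C@H:7]2[CH:3]=[CH:1][C@@H:8]1[CH:5]=[CH:6]2>>CC(=O)N(C)[CH:2]=[CH2:4].[cH:7]1[cH:3][cH:1][cH:8][cH:5][cH:6]1`. C7-C4 breaks, C8-C2 breaks, the ring of C7, C3, C1, C8, C5 and C6 becomes benzene, and C2-C4 rises to a double bond.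

B: Where does the group stand relative to those bonds?

A: Directly on a reacting atom. C2 is one end of the breaking bond C8-C2 and one end of the new double bond C2-C4. The other breaking bond, C7-C4, starts from C4, the methylene carbon next to C2.

B: Two things are open, then. How high is the barrier in each member? And what does each transition state look like at C8-C2 and at C7-C4?

A: The barrier comes up now. Energies are given in electronic energy at ωB97M-V/def2-TZVP//B3LYP-D3(BJ)/def2-SVP in the gas phase, unless something else is named, and a barrier is counted from the reactant at its lowest located minimum. In the calculation, going from the trifluoroacetyl member to the acetyl(methyl)amino member raises the barrier in electronic energy above the reactant at its lowest located minimum at ωB97M-V/def2-TZVP//B3LYP-D3(BJ)/def2-SVP in the gas phase by 6.1 kcal/mol, from 26.8 kcal/mol to 32.9 kcal/mol.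

B: Start at the bond to the substituted carbon. What is the C8-C2 distance at each transition state?

A: C8-C2 at the transition state of the acetyl(methyl)amino member, 2.20 Å, is shorter than that bond at the transition state of the trifluoroacetyl member, 2.38 Å. Bond orders are Wiberg bond orders in the IAO basis, at B3LYP-D3(BJ)/def2-SVP.

B: What share of its change has C8-C2 made?

A: The share of its change in bond order that C8-C2 has made at the transition state of the trifluoroacetyl member, 66%, is larger than that at the transition state of the acetyl(methyl)amino member, 55%.

B: Now C7-C4, the bond at the methylene carbon. Its length and its share of change?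

A: C7-C4 at the transition state of the acetyl(methyl)amino member, 1.97 Å, is longer than that bond at the transition state of the trifluoroacetyl member, 1.81 Å, and the share of its change in bond order that C7-C4 has made at the transition state of the acetyl(methyl)amino member, 41%, is larger than that at the transition state of the trifluoroacetyl member, 32%.

B: Inside each member, how do the two bonds compare?

A: C8-C2 at the transition state of the acetyl(methyl)amino member, 2.20 Å, is longer than C7-C4, 1.97 Å. C7-C4 at the transition state of the trifluoroacetyl member, 1.81 Å, is shorter than C8-C2, 2.38 Å, and C8-C2 is further along than C7-C4 at the transition state of the trifluoroacetyl member. As for the place on the path, the transition state is central in both members.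

B: Where does each step end?

A: Each gives benzene; the alkene is `C=CN(C)C(C)=O` in one case and `C=CC(=O)C(F)(F)F` in the other. Between those sides, the reaction energy in electronic energy between the separate, relaxed molecules of the two sides at ωB97M-V/def2-TZVP//B3LYP-D3(BJ)/def2-SVP in the gas phase for the trifluoroacetyl member, -0.7 kcal/mol, is higher than that for the acetyl(methyl)amino member, -7.2 kcal/mol.

B: Does the barrier go along with the C8-C2 distance at the transition state?

A: In this pair the lower barrier in electronic energy above the reactant at its lowest located minimum at ωB97M-V/def2-TZVP//B3LYP-D3(BJ)/def2-SVP in the gas phase goes with the longer C8-C2 distance at the transition state.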